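Start with what the forecaster could see, and what it could not. It had the structures, the bonds that change, the level of theory, the medium and the question put to it. It had no number from the calculation. You begin from the same place, so here is the reaction: `CC[C:8]([CH:4]=[CH2:6])=[CH2:5].O=C[C:2](F)=[CH2:9]>>CC[C:8]1=[CH:4][CH2:6][C@@:2](F)(C=O)[CH2:9][CH2:5]1`. The step drawn here, read from left to right, is a Diels-Alder reaction. Partner A is `[CH2:6]=[CH:4][C:8](=[CH2:5])CC`, which bears C4, C5, C6 and C8, and partner B is `[CH2:9]=[C:2](F)C=O`, which bears C2 and C9.

Read the labels before anything else. C8 carries the ethyl group and is bonded to C4 and C5, while C2 carries fluorine and the formyl group. Two bonds form, C6-C2 and C5-C9, and they close a six-membered ring. C4-C8 rises to a double bond, while C6-C4, C8-C5 and C2-C9 drop to single bonds.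

What can you reason from that alone? The forecaster reasoned that the formyl group on C2 would polarize partner B and leave C9 as the electron-poor end. It reasoned that the diene would attack that end first. The forecaster mistakenly judged the pairing of C5 with C9 and C6 with C2 to be the electronically less favoured one, though this "para" pairing is normally the favoured one. On that mistaken premise it expected the barrier to sit a little above that of the opposite pairing but still in the normal range for these partners. The forecaster expected C5-C9 to be the bond further along because it pictured C9 as the polarized and open end. The forecaster reasoned that C6-C2 would stay long because C2 would be building a quaternary centre with fluorine and the formyl group. From the two bonds together it concluded that the transition state would be early.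

Now to the calculation. How do the frontier orbitals of the two partners line up? The gap from the HOMO of partner B to the LUMO of partner A at B3LYP-D3(BJ)/def2-SVP, 6.8 eV, is larger than the gap from the HOMO of partner A to the LUMO of partner B at B3LYP-D3(BJ)/def2-SVP, 4.0 eV. And how high is the climb? Unless something else is named, barriers are counted from the separated molecules and given in electronic energy, in the gas phase, at ωB97M-V/def2-TZVP//B3LYP-D3(BJ)/def2-SVP. This step's numbers are for its exo transition state, which lies above the endo one. A first figure is a 9.5 kcal/mol barrier in electronic energy above the separated molecules at B3LYP-D3(BJ)/def2-SVP in the gas phase. The barrier to judge is a 17.2 kcal/mol barrier in electronic energy above the separated molecules at ωB97M-V/def2-TZVP//B3LYP-D3(BJ)/def2-SVP in the gas phase. The blind forecast of 19.0 kcal/mol for the barrier in electronic energy above the separated molecules at ωB97M-V/def2-TZVP//B3LYP-D3(BJ)/def2-SVP in the gas phase lies 1.8 kcal/mol over the calculated value and counts as a hit.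

What does it cost to bring the partners into shape? Here the electronic distortion energy of partner B at B3LYP-D3(BJ)/def2-SVP in the gas phase, 9.5 kcal/mol, is smaller than that of partner A, 17.2 kcal/mol. Against that cost stands an electronic interaction energy of -17.3 kcal/mol between the two distorted partners at the transition state at B3LYP-D3(BJ)/def2-SVP in the gas phase. The whole step comes with a reaction energy that comes to -50.3 kcal/mol in electronic energy between the separate, relaxed molecules of the two sides at ωB97M-V/def2-TZVP//B3LYP-D3(BJ)/def2-SVP in the gas phase.

Turn next to the geometry. The optimised structure has C6-C2 at 2.59 Å at the transition state. The forecast of 2.42 Å for C6-C2 is 0.17 Å shorter than the calculated value. What about the other forming bond? The same structure has C5-C9 at 2.05 Å. The forecast of 2.15 Å for C5-C9 is 0.10 Å longer than the calculated value and counts as a hit. For scale, the product has C6-C2 at 1.53 Å at the product end of the path and C5-C9 at 1.53 Å. Look also at the motion across the saddle point, where the calculation shows a single imaginary frequency of 433i cm-1. There, C5-C9 makes up 78% of the stretching of the two forming bonds in the imaginary mode.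

How far have the bonds come? Before you answer, a word on the terms: the charges are IAO charges and the bond orders are of Wiberg's kind, in the IAO basis, at B3LYP-D3(BJ)/def2-SVP. The computed structure has a C6-C2 bond order of 0.19 at the transition state and a C5-C9 bond order of 0.47. Between the partners, partner A has given up 0.14 e of charge at the transition state, and partner B has taken up 0.14 e of charge at the transition state. Measured as progress, C6-C2 stands at 19% of its change in bond order at the transition state, and C5-C9 stands at 46% of its change in bond order. On average the two forming bonds stand at 33% of their change in bond order. The blind forecast that the transition state would be early holds: the transition state is early.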